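`C=C/[CH:7]=[N+:5](\C)[CH2-:2].C/[CH:8]=[CH:1]/CC#N`

Both reactions use the same alkene, `C/[CH:8]=[CH:1]/CC#N`, with a methyl group on C8 and a methylene carrying the cyano group on C1. Both also use the same three-atom dipole frame: a methylene end C2, then N5 with its methyl group, then C7. The vinyl reaction as drawn is `C=C/[CH:7]=[N+:5](\C)[CH2-:2].C/[CH:8]=[CH:1]/CC#N>>C=C[C@@H:7]1[N:5](C)[CH2:2][C@H:8](C)[C@H:1]1CC#N`. In each reaction C7-C1 and C2-C8 form, and the product carries a ring of five atoms.

One group differs. The vinyl dipole is `C=C/[CH:7]=[N+:5](/[CH2-:2])C`, the methyl dipole is `[CH2-:2]/[N+:5](C)=[CH:7]/C`, and the varied group stands on C7. That atom is itself a reacting atom: it gains the new bond to C1. Two questions are open. What does this swap do to the barrier? And what does it do at each end of the dipole, at C7 and at C2 on the other side of N5?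

Start with the barrier. Unless the sentence names something else, read every energy as electronic energy at ωB97M-V/def2-TZVP on geometries from B3LYP-D3(BJ)/def2-SVP in the gas phase and every barrier as measured from the separated molecules. In the calculation, going from the vinyl member to the methyl member lowers the barrier in electronic energy above the separated molecules at ωB97M-V/def2-TZVP//B3LYP-D3(BJ)/def2-SVP in the gas phase by 1.8 kcal/mol, from -1.4 kcal/mol to -3.2 kcal/mol.

Next come the two transition states, bond by bond. The charges are IAO charges and the bond orders are of Wiberg's kind, in the IAO basis, at B3LYP-D3(BJ)/def2-SVP. The varied group sits on C7, and the bond that forms at that atom is C7-C1. How long is it in each member? C7-C1 at the transition state of the methyl member, 2.58 Å, is longer than that bond at the transition state of the vinyl member, 2.53 Å.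

Now the other new bond, at the end of the dipole that carries no varied group. How long is C2-C8? C2-C8 at the transition state of the methyl member, 2.51 Å, is longer than that bond at the transition state of the vinyl member, 2.33 Å.

How do the two new bonds compare within each member? C2-C8 at the transition state of the vinyl member, 2.33 Å, is shorter than C7-C1, 2.53 Å, and C2-C8 at the transition state of the methyl member, 2.51 Å, is shorter than C7-C1, 2.58 Å. As for progress, at the transition state of the methyl member, C2-C8 and C7-C1 are about equally far along. Where do the two saddle points lie on the path? The transition state is early in both members.

Where does the step end? The reaction energy in electronic energy between the separate, relaxed molecules of the two sides at ωB97M-V/def2-TZVP//B3LYP-D3(BJ)/def2-SVP in the gas phase for the vinyl member, -70.8 kcal/mol, is higher than that for the methyl member, -78.8 kcal/mol.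

Then the charges on the reacting carbons. The two members are about the same in the charge on C1 and the charge on C8, all at the transition state. On the dipole side, the charge on C7 at the transition state of the methyl member, -0.15 e, is more negative than that at the transition state of the vinyl member, -0.12 e, and the charge on C2 at the transition state of the methyl member, -0.31 e, is more negative than that at the transition state of the vinyl member, -0.25 e.

Does the charge on C2 go along with the barrier here?

In this pair the lower barrier in electronic energy above the separated molecules at ωB97M-V/def2-TZVP//B3LYP-D3(BJ)/def2-SVP in the gas phase goes with the more negative charge on C2 at the transition state.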